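Question: for the fragmentation `C#[C:6][CH2:9]/[N:1]=[CH:8]/C>>C[C-:8]=[N+:1]=[CH2:9].C#[CH:6]`, how high is the barrier, and by how much does the number move when the level of theory is changed on the same set of optimised structures?

Answer. The bonds change in a ring of five reacting atoms at the saddle point: H8, C8, N1, C9 and C6. In the reactant `C#[C:6][CH2:9]/[N:1]=[CH:8]/C`, N1 is doubly bonded to C8, which carries a methyl group and H8. On its other side N1 is singly bonded to the methylene carbon C9, and C9 is bonded to C6, the inner carbon of the terminal alkyne. The products are `C[C-:8]=[N+:1]=[CH2:9]` and `C#[CH:6]`. Reading the two sides against each other, H8 has to leave the imine carbon and arrive at the alkyne carbon: C8-H8 breaks and C6-H8 forms. The alkyne has to be released from the methylene group: C9-C6 breaks. What remains of the chain keeps C8, N1 and C9; C9-N1 rises to a double bond, and as drawn N1 bears a positive and C8 a negative formal charge. One molecule becomes two, and one of them is drawn with separated charges.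

What does this step cost, and what does it cost at each of the other levels? A convention is needed before any energy is named: barriers are counted from the minimum at the reactant end of the path; unless something else is named they are given in electronic energy, in the gas phase, at B3LYP-D3(BJ)/def2-SVP. That is also the level at which the saddle point and the minima on both sides of it were optimised; every other level enters as a single point on those structures. For the climb from the reactant minimum the calculation finds a 64.7 kcal/mol barrier in electronic energy above the minimum at the reactant end of the path at B3LYP-D3(BJ)/def2-SVP in the gas phase. The products' end of the path lies at a 47.6 kcal/mol reaction energy in electronic energy between the minima at the two ends of the path at B3LYP-D3(BJ)/def2-SVP in the gas phase.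

How does the number respond when the dispersion term is taken away? The result is a 64.8 kcal/mol barrier in electronic energy above the minimum at the reactant end of the path at B3LYP/def2-SVP//B3LYP-D3(BJ)/def2-SVP in the gas phase. Stated as a shift, at B3LYP-D3(BJ)/def2-SVP, in electronic energy, the D3(BJ) dispersion term moves the barrier, counted from the minimum at the reactant end of the path, by 0.0 kcal/mol, which counts as about the same. The energy of the step then comes out as a 46.0 kcal/mol reaction energy in electronic energy between the minima at the two ends of the path at B3LYP/def2-SVP//B3LYP-D3(BJ)/def2-SVP in the gas phase.

Two levels remain, and both use another basis set. The single points yield a 71.9 kcal/mol barrier in electronic energy above the minimum at the reactant end of the path at M06-2X/def2-TZVP//B3LYP-D3(BJ)/def2-SVP in the gas phase. For the comparison with the geometry's own level, set against B3LYP-D3(BJ)/def2-SVP, M06-2X/def2-TZVP//B3LYP-D3(BJ)/def2-SVP raises the barrier, counted from the minimum at the reactant end of the path, by 7.1 kcal/mol, both in electronic energy in the gas phase. Between the two ends of the path this level has a 51.2 kcal/mol reaction energy in electronic energy between the minima at the two ends of the path at M06-2X/def2-TZVP//B3LYP-D3(BJ)/def2-SVP in the gas phase.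

The remaining level returns a 73.3 kcal/mol barrier in electronic energy above the minimum at the reactant end of the path at ωB97M-V/def2-TZVP//B3LYP-D3(BJ)/def2-SVP in the gas phase. It pairs this with a 52.3 kcal/mol reaction energy in electronic energy between the minima at the two ends of the path at ωB97M-V/def2-TZVP//B3LYP-D3(BJ)/def2-SVP in the gas phase. As for its shift, set against B3LYP-D3(BJ)/def2-SVP, ωB97M-V/def2-TZVP//B3LYP-D3(BJ)/def2-SVP raises the barrier, counted from the minimum at the reactant end of the path, by 8.6 kcal/mol, both in electronic energy in the gas phase.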